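The reactant `C[C@@H:1]([CH:8]=O)[CH2:9]N` is a short chain. C1 carries a methyl group, the aldehyde carbon C8 and the methylene carbon C9. C9 in turn carries the amino group and the hydrogen H9. The products are `C/C=C/N` and `C=O`.

Which bonds must change to get there? C9-H9 breaks and C8-H9 forms, so H9 moves from the carbon next to nitrogen onto the aldehyde carbon. C1-C8 breaks, which sets the one-carbon fragment free. C1-C9 rises to a double bond. The reacting atoms C9, C1, C8 and H9 form a ring of four atoms at the transition state.

What would one expect from the structures alone? The forecaster reasoned that a hydrogen shift within so small a ring, joined to a carbon-carbon cleavage, should be geometrically awkward and poorly matched in its orbitals, so that the climb should be very high. It reasoned that the amino group on C9 and the methyl group on C1 would ease the climb somewhat. On the sequence, the forecaster thought that the aldehyde carbon would have to pyramidalise to receive the hydrogen, so that C9-H9 should loosen before C8-H9 gains strength. The forecaster pictured the cleavage of C1-C8 as driven by the same electron flow, and it therefore expected a late transition state. It also expected a single passage over one saddle point.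

Two conventions come before the numbers. For the energies, the level is B3LYP-D3(BJ)/def2-SVP in the gas phase and the energies are given in electronic energy, unless something else is named; a barrier is counted from the minimum at the reactant end of the path. For the bonds, bond orders are Wiberg bond orders in the IAO basis and charges are IAO charges.

Where do the atoms stand near the reactant end? The thing to look at is the distance of H9 from its two carbon partners: at 3% of the stretch of the path in which the bonds change the electronic energy at B3LYP-D3(BJ)/def2-SVP in the gas phase is 19.9 kcal/mol above the minimum at the reactant end of the path, with C8-H9 at 1.85 Å (bond order 0.06), C9-H9 at 1.12 Å (0.87), C1-C8 at 1.55 Å (0.93).

Where does the top of the path lie? In the calculation, the transition state lies at 38% of the stretch of the path in which the bonds change. On its position: the blind forecast that the transition state would be late does not hold: judged by how far the bond changes have come, the transition state is central.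

How high is that top? The path's own summit corresponds to a barrier of 58.1 kcal/mol in electronic energy above the minimum at the reactant end of the path at B3LYP-D3(BJ)/def2-SVP in the gas phase. On the same geometries the second method yields a barrier of 62.9 kcal/mol in electronic energy above the minimum at the reactant end of the path at ωB97M-V/def2-TZVP//B3LYP-D3(BJ)/def2-SVP in the gas phase. As to the height, the blind forecast of 68.0 kcal/mol for the barrier in electronic energy above the minimum at the reactant end of the path at B3LYP-D3(BJ)/def2-SVP in the gas phase lies 9.9 kcal/mol over the calculated value.

Do the two bonds to H9 change one after the other? C9-H9 reaches half of its change at 26% of the stretch of the path in which the bonds change, and C8-H9 reaches half of its change at 29% of that stretch. The blind forecast that C9-H9 would change before C8-H9 along the path does not hold: along the path C9-H9 and C8-H9 change together.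

And the carbon-carbon bond? C1-C8 reaches half of its change at 61% of the stretch of the path in which the bonds change. For its place in the sequence, along the path C9-H9 changes before C1-C8, and along the path C8-H9 changes before C1-C8.

Does the path run through in one go? The blind forecast that the path would run in one stage holds: the path has a single stage.

What remains to be looked at is the product end, where the separation of C8 from C1 is the quantity of interest: at 99% of the stretch of the path in which the bonds change the electronic energy at B3LYP-D3(BJ)/def2-SVP in the gas phase is 32.5 kcal/mol above the minimum at the reactant end of the path, with C8-H9 at 1.12 Å (bond order 0.90), C9-H9 at 2.41 Å (0.00), C1-C8 at 2.26 Å (0.18).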